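A: The forecaster could see the drawn structures and the bonds that change, and it could see no number from the calculation. The reaction as drawn is `C[CH:2]([CH:4]=O)[NH:8][C:6](C)(C)[CH3:7]>>C[C:6](C)=[CH2:7].C[CH2:2][NH:8][CH:4]=O`.

B: What do those structures show?

A: N8 carries C2 and C6. C6 carries C7 and two methyl groups, and C2 carries a methyl group and the formyl carbon C4. The products are the alkene `C=C(C)C` and the amide `CCNC=O`.

B: Which bonds have to change?

A: C2-H7 and N8-C4 form. C7-H7, C6-N8 and C2-C4 break. C6-C7 rises to a double bond.

B: What did the forecaster make of that?

A: The forecaster reasoned that the move of H7 and the break of C6-N8 would resemble a retro-ene fragmentation. The forecaster expected that part to be demanding, since a carbon-hydrogen bond of an unactivated methyl group and a strong carbon-nitrogen bond would both break for a weakly stabilised alkene.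

B: And the formyl group?

A: The forecaster pictured it moving from C2 to N8 through a bridged three-center arrangement. That arrangement should add a further cost, the forecaster thought, mistakenly counting C4 as briefly five-coordinate when it would be only four-coordinate. The forecaster thought nitrogen a good terminus, since amide conjugation would be a strong pull. The forecaster concluded that the simultaneity of so many changes would govern the barrier, and it guessed a figure from that.

B: What did it expect of the geometry?

A: The hydrogen transfer should stand roughly midway, with C7-H7 somewhat stretched. The formyl migration should trail slightly, and N8-C4 should stay long while C2-C4 would be partly broken. The forecaster assumed every bond change to be roughly midway at the saddle point. The forecaster concluded that the transition state should be central.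

B: Then to the calculation. How high does the saddle point stand?

A: Energies are given in electronic energy at ωB97M-V/def2-TZVP//B3LYP-D3(BJ)/def2-SVP in the gas phase, unless something else is named, and a barrier is counted from the minimum at the reactant end of the path. For this reorganisation the calculation gives a 70.1 kcal/mol barrier in electronic energy above the minimum at the reactant end of the path at ωB97M-V/def2-TZVP//B3LYP-D3(BJ)/def2-SVP in the gas phase. The blind forecast of 68.0 kcal/mol for the barrier in electronic energy above the minimum at the reactant end of the path at ωB97M-V/def2-TZVP//B3LYP-D3(BJ)/def2-SVP in the gas phase lies 2.1 kcal/mol under the calculated value.

B: And where does the path end?

A: It closes on a -2.8 kcal/mol reaction energy in electronic energy between the minima at the two ends of the path at ωB97M-V/def2-TZVP//B3LYP-D3(BJ)/def2-SVP in the gas phase.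

B: Take the new bond to H7. How long is it at the saddle point?

A: The optimised structure has C2-H7 at 1.92 Å at the transition state. The forecast of 1.45 Å for C2-H7 is 0.47 Å shorter than the calculated value. The finished bond comes with C2-H7 at 1.10 Å at the product end of the path.

B: And the bond from nitrogen to the formyl carbon?

A: Here the same structure shows N8-C4 at 1.44 Å at the transition state. The forecast of 1.95 Å for N8-C4 is 0.51 Å longer than the calculated value. The amide has N8-C4 at 1.35 Å at the product end of the path.

B: How far have the three breaking bonds stretched?

A: For the hydrogen, the path starts with C7-H7 at 1.10 Å at the reactant end of the path and reaches C7-H7 at 1.15 Å at the transition state. The bond from nitrogen to the tertiary carbon runs from C6-N8 at 1.47 Å at the reactant end of the path to C6-N8 at 1.88 Å at the transition state. The bond that the formyl carbon gives up runs from C2-C4 at 1.52 Å at the reactant end of the path to C2-C4 at 2.30 Å at the transition state.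

B: What do the bond orders add to those distances?

A: Bond orders are Wiberg bond orders in the IAO basis and charges are IAO charges, at B3LYP-D3(BJ)/def2-SVP. The bond order of N8-C4 at the transition state, 0.97, is larger than that of C2-H7, 0.15. The bond order of C2-C4 at the transition state, 0.16, is smaller than that of C6-N8, 0.54. For the bond on the tertiary carbon, the bond order of C6-N8 at the transition state, 0.54, is smaller than that of C7-H7, 0.80.

B: Does charge move along the way?

A: The nitrogen pairs a charge of -0.40 e on N8 at the reactant end of the path with a charge of -0.16 e on N8 at the transition state. The carbon that receives the hydrogen pairs a charge of -0.03 e on C2 at the reactant end of the path with a charge of -0.29 e on C2 at the transition state.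

B: How far has each bond come?

A: Among the bonds to hydrogen, C2-H7 has covered 16% of the way to its product bond order, and C7-H7 has covered 17% of the way to its product bond order. Along the path C7-H7 and C2-H7 change together. On the heavy-atom side, N8-C4 has covered 75% of the way to its product bond order at the transition state, and C6-N8 has covered 46% of the way to its product bond order. For the bond that the formyl carbon gives up, C2-C4 has covered 84% of the way to its product bond order. Against the guess that every change would be roughly midway, the hydrogen transfer falls short of midway and the formyl migration lies beyond it. Along the path C2-C4 changes before C2-H7. The guess that the formyl migration would trail does not hold: it leads the hydrogen transfer.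

B: And the look of the transition state as a whole?

A: The path has a single stage, and the bonds as a group show a synchronicity of 0.66 at the transition state. The several forming and breaking bonds have made 47% of their change in bond order on average at the transition state. The blind forecast that the transition state would be central holds: this is a central transition state.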